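Exam question: for the step `C=[C:2]([O:4]O)[CH:3](C)[C:9](=O)O>>C=[C:2]=[CH:3]C.O=[C:9](O)[O:4]O`, which bonds change, how do they change along the path, where does the transition state lie, and how high is the barrier?

Answer. In the reactant `C=[C:2]([O:4]O)[CH:3](C)[C:9](=O)O` as drawn, C2 carries three things: a methylene group joined by a double bond, the hydroperoxy group attached through O4, and C3. Its neighbour C3 carries a methyl group, one hydrogen and the carboxyl carbon C9. O4 is bonded to C2 and to the outer hydroxyl oxygen, and C9 bears a carbonyl oxygen and a hydroxyl group. The products as drawn are the allene `C=C=CC` and `O=[C:9](O)[O:4]O`. In the second of these, C9 is bonded to O4, and O4 keeps its hydroxyl group.

Setting the two sides against each other gives the bookkeeping: one bond forms and two break. C9-O4 forms, C3-C9 breaks, C2-O4 breaks, and C3-C2 rises to a double bond. C2 keeps its double bond to the methylene group and becomes the middle carbon of the allene. The carboxyl carbon therefore moves from C3 to O4, and the reacting atoms C9, C3, C2 and O4 form a ring of four atoms at the transition state.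

What should one expect from these structures alone? The forecaster reasoned that a carbon group shifting across such a four-atom array had no good orbital pathway. It expected the barrier to come from that missing pathway and to get only modest relief from the attached groups. The forecaster mistook the vinylic C2-O4 bond for a weak one (the weak bond here is the peroxide O-O bond) and reasoned that the developing allene double bond would drive the cleavage of C2-O4. It expected C2-O4 to stretch first and O4 to swing toward C9 while C3-C9 would give way only then. That sequence should give a path in two recognisable stages through a single transition state. The forecaster judged that this transition state would sit near the middle of the coordinate.

Now the path itself. What follows is electronic energy at B3LYP-D3(BJ)/def2-SVP in the gas phase wherever nothing else is named, with each barrier counted from the minimum at the reactant end of the path. Bond orders are Wiberg bond orders in the IAO basis and charges are IAO charges.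

The place to look is the four-atom ring, with the new bond to O4 on one side and the two bonds being given up on the others. 49% into the stretch of the path in which the bonds change, the electronic energy at B3LYP-D3(BJ)/def2-SVP in the gas phase stands at 65.1 kcal/mol above the minimum at the reactant end of the path; C9-O4 is 1.67 Å long (bond order 0.51), C3-C9 is 1.83 Å long (0.63), C2-O4 is 1.84 Å long (0.53).

Do the bonds change together or one after the other? The blind forecast that C2-O4 would change before C9-O4 along the path does not hold: along the path C9-O4 and C2-O4 change together. Bond by bond, C9-O4 reaches half of its change at 50% of the stretch of the path in which the bonds change, C2-O4 reaches half of its change at 50% of that stretch and C3-C9 reaches half of its change at 58% of that stretch. As to the shape of the path, the blind forecast that the path would run in two stages does not hold: the path runs in one stage.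

Where does the transition state lie? The transition state lies at 61% of the stretch of the path in which the bonds change. On its place along the path, the blind forecast that the transition state would be central does not hold: judged by how far the bond changes have come, the transition state is late.

How high is the climb to that point? The calculation gives a 70.5 kcal/mol barrier in electronic energy above the minimum at the reactant end of the path at B3LYP-D3(BJ)/def2-SVP in the gas phase. Beside it stands a 73.6 kcal/mol barrier in electronic energy above the minimum at the reactant end of the path at ωB97M-V/def2-TZVP//B3LYP-D3(BJ)/def2-SVP in the gas phase. For the height of the climb, the blind forecast of 42.0 kcal/mol for the barrier in electronic energy above the minimum at the reactant end of the path at B3LYP-D3(BJ)/def2-SVP in the gas phase came out 28.5 kcal/mol too low.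

The next thing to look at is the same ring beyond the summit: what remains of the two breaking bonds, and how the new bond stands. 76% into the stretch of the path in which the bonds change, the electronic energy at B3LYP-D3(BJ)/def2-SVP in the gas phase stands at 62.6 kcal/mol above the minimum at the reactant end of the path; C9-O4 is 1.49 Å long (bond order 0.80), C3-C9 is 2.19 Å long (0.17), C2-O4 is 2.10 Å long (0.11).

The point at 76% of that stretch is not the path's end: its energy stands 43.2 kcal/mol above the minimum at the product end of the path. The step as a whole has a reaction energy in electronic energy between the minima at the two ends of the path at B3LYP-D3(BJ)/def2-SVP in the gas phase that comes to 19.4 kcal/mol.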